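Take the step as drawn: `C[Si](C)(C)O[C:3](=[CH2:1])[O:9][CH2:6]/[CH:5]=[CH:7]/C#N>>C[Si](C)(C)O[C:3]([CH2:1][C@H:7](C#N)[CH:5]=[CH2:6])=[O:9]`. Two bonds have to change outright: C1-C7 has to be made and O9-C6 has to be broken. C1 is the methylene end of the double bond on C3, and C3 also carries O9 and the oxygen that holds the trimethylsilyl group. C7 is the alkene carbon bearing the cyano group, and C6 is the methylene carbon tied to O9. Reading across to the product, C3-O9 rises to a double bond, C1-C3 drops to a single bond, C6-C5 rises to a double bond and C5-C7 drops to a single bond. The product is a silyl ester, and its stereocentre C7 carries the cyano group, a vinyl group and the link through C1 to C3. The step drawn here, read from left to right, is a Claisen-type [3,3]-sigmatropic rearrangement of an allyl vinyl or allyl aryl ether, sulfide or amine.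

At the saddle point the reacting atoms form a ring of six atoms, in a boat shape. The saddle point and the minima on both sides were optimised at B3LYP-D3(BJ)/def2-SVP, and every other level here is a single point on those geometries.

Anyone planning this reaction has a few plain questions. How high is the barrier? How much does that number depend on the level chosen? And what happens to the reaction energy from one level to the next?

For the energies that come next, the level is B3LYP-D3(BJ)/def2-SVP in the gas phase, the energies are given in electronic energy and a barrier is counted from the reactant at its lowest located minimum, unless something else is named.

I take the level of the geometry as my reference and go through the others, shifts first. To begin with, only the basis set changes: going from B3LYP-D3(BJ)/def2-SVP to B3LYP-D3(BJ)/def2-TZVP//B3LYP-D3(BJ)/def2-SVP, in electronic energy in the gas phase, lowers the barrier, counted from the reactant at its lowest located minimum, by 1.4 kcal/mol. Then a different functional comes in, with two basis sets in turn. Going from B3LYP-D3(BJ)/def2-SVP to M06-2X/6-311+G(d,p)//B3LYP-D3(BJ)/def2-SVP, in electronic energy in the gas phase, raises the barrier, counted from the reactant at its lowest located minimum, by 6.3 kcal/mol. Next, going from B3LYP-D3(BJ)/def2-SVP to M06-2X/6-31G(d)//B3LYP-D3(BJ)/def2-SVP, in electronic energy in the gas phase, raises the barrier, counted from the reactant at its lowest located minimum, by 6.6 kcal/mol. A third functional closes the round: going from B3LYP-D3(BJ)/def2-SVP to ωB97X-D/def2-SVP//B3LYP-D3(BJ)/def2-SVP, in electronic energy in the gas phase, raises the barrier, counted from the reactant at its lowest located minimum, by 7.3 kcal/mol.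

Now the barriers themselves, in the same order of levels. On the geometries optimised at B3LYP-D3(BJ)/def2-SVP, the saddle point's and those of the minima on both sides, the barrier in electronic energy above the reactant at its lowest located minimum in the gas phase comes to 23.4 kcal/mol at B3LYP-D3(BJ)/def2-SVP, 22.0 kcal/mol at B3LYP-D3(BJ)/def2-TZVP, 29.7 kcal/mol at M06-2X/6-311+G(d,p), 30.0 kcal/mol at M06-2X/6-31G(d) and 30.7 kcal/mol at ωB97X-D/def2-SVP.

The reaction energies come last, in that order again. For the step from the reactant to the product, the calculation has a reaction energy that comes to -28.8 kcal/mol between the reactant and the product, each at its lowest located minimum, in electronic energy at B3LYP-D3(BJ)/def2-SVP in the gas phase. Next stands a reaction energy that comes to -28.9 kcal/mol between the reactant and the product, each at its lowest located minimum, in electronic energy at B3LYP-D3(BJ)/def2-TZVP//B3LYP-D3(BJ)/def2-SVP in the gas phase. Then comes a reaction energy that comes to -30.7 kcal/mol between the reactant and the product, each at its lowest located minimum, in electronic energy at M06-2X/6-311+G(d,p)//B3LYP-D3(BJ)/def2-SVP in the gas phase. After that there is a reaction energy that comes to -30.2 kcal/mol between the reactant and the product, each at its lowest located minimum, in electronic energy at M06-2X/6-31G(d)//B3LYP-D3(BJ)/def2-SVP in the gas phase. The round ends with a reaction energy that comes to -31.7 kcal/mol between the reactant and the product, each at its lowest located minimum, in electronic energy at ωB97X-D/def2-SVP//B3LYP-D3(BJ)/def2-SVP in the gas phase.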